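Start with the frontier orbitals, and keep the two molecules on the board in front of you: `FC(F)(F)[C:6]#[N+:1][S-:9].C[N:5]=[CH2:2]>>C[N:5]1[C:6](C(F)(F)F)=[N:1][S:9][CH2:2]1`. Partner A is `FC(F)(F)[C:6]#[N+:1][S-:9]`, which bears N1, C6 and S9, and partner B is `[CH2:2]=[N:5]C`, which bears C2 and N5. Partner A has the HOMO of partner A at -6.9 eV at B3LYP-D3(BJ)/def2-SVP and the LUMO of partner A at -1.7 eV at B3LYP-D3(BJ)/def2-SVP. Partner B has the HOMO of partner B at -6.9 eV at B3LYP-D3(BJ)/def2-SVP and the LUMO of partner B at -0.3 eV at B3LYP-D3(BJ)/def2-SVP. Which HOMO and which LUMO make the closer pair? The gap from the HOMO of partner B to the LUMO of partner A at B3LYP-D3(BJ)/def2-SVP, 5.2 eV, is smaller than the gap from the HOMO of partner A to the LUMO of partner B at B3LYP-D3(BJ)/def2-SVP, 6.7 eV.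

As drawn, from left to right, this step is a 1,3-dipolar cycloaddition of a nitrile sulfide to an imine.

Now read the drawing atom by atom. Which bonds have to form? Two: C6-N5 and S9-C2. What else changes in the drawing? C6-N1 is drawn triple on the left and double on the right, and N5-C2 drops to a single bond. What sits on the reacting atoms? C6 carries the trifluoromethyl group, N5 carries a methyl group, and C2 is a methylene end. On the left, S9 bears a formal negative charge and N1 a formal positive one. The product is a five-membered ring. So you have open questions. Do the two new bonds grow at one pace? How far has each come at the saddle point, and what does the climb cost?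

Go to the saddle point. The path has a single stage, and the saddle point has a single imaginary frequency of 225i cm-1. Its geometry has 2.07 Å for C6-N5 and 3.12 Å for S9-C2 at the transition state. For comparison, you have C6-N5 at 1.38 Å at the product end of the path and S9-C2 at 1.85 Å.

How far has each bond come? The charges are IAO charges and the bond orders are of Wiberg's kind, in the IAO basis, at B3LYP-D3(BJ)/def2-SVP. C6-N5 has made 21% of its change in bond order at the transition state, and S9-C2 has made 12% of its change in bond order. Along the path S9-C2 lags behind C6-N5. The two forming bonds have made 17% of their change in bond order on average at the transition state, and this is an early transition state.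

Which partner gives electrons on the way there? Partner B has given up 0.14 e of charge at the transition state, and partner A has taken up 0.14 e of charge at the transition state.

What does it cost to bend each partner into shape? Energies come in here. The level is ωB97M-V/def2-TZVP//B3LYP-D3(BJ)/def2-SVP in the gas phase, the energies are given in free energy (harmonic, 1 atm) and a barrier is counted from the separated molecules, unless something else is named. The electronic distortion energy of partner B at B3LYP-D3(BJ)/def2-SVP in the gas phase, 0.4 kcal/mol, is smaller than that of partner A, 8.6 kcal/mol. Against that stands an electronic interaction energy of -13.9 kcal/mol between the two distorted partners at the transition state at B3LYP-D3(BJ)/def2-SVP in the gas phase.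

How high is the climb, then? The calculation gives a 12.1 kcal/mol barrier at ωB97M-V/def2-TZVP//B3LYP-D3(BJ)/def2-SVP in the gas phase, in free energy (harmonic, 1 atm), above the separated molecules. And where does the step end? It ends with a -40.8 kcal/mol reaction energy at ωB97M-V/def2-TZVP//B3LYP-D3(BJ)/def2-SVP in the gas phase, in free energy (harmonic, 1 atm), between the separate, relaxed molecules of the two sides.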